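What the forecaster could see was the pair of drawn structures, the list of bonds that change, and the level and medium to be used. What it could not see was any number from the calculation. The structures are `CC(C)(C)[S-:7]`, an anion with its formal charge on a sulfur that carries a tert-butyl group, and `COC(=O)[CH2:9][Br:5]`, a methyl ester whose methylene carbon carries a bromine. In the product `COC(=O)[CH2:9][S:7]C(C)(C)C` the sulfur sits on that methylene carbon, and `[Br-:5]` is set free. S7-C9 forms and C9-Br5 breaks, and nothing else in the drawing changes. For naming, partner A is `CC(C)(C)[S-:7]`, which bears S7, and partner B is `COC(=O)[CH2:9][Br:5]`, which bears Br5 and C9.

The forecaster reasoned that a thiolate sulfur is a soft and polarizable nucleophile that makes strong bonds to carbon. It reasoned that bromide leaves readily from a weak bond to carbon. The forecaster thought the primary methylene carbon would be open to attack. It expected the neighbouring ester group to help by spreading out the passing negative charge and by making the carbon a better target. The forecaster judged that the tert-butyl group would cost something on approach, but it thought that the long bonds at sulfur would keep the methyl groups away from the line of attack. It assumed that a polar medium would bind the complex of the two ions and molecules only weakly, so the climb from that complex should come out small. The forecaster argued that a step releasing so much energy should have its transition state on the reactant side. The bond to bromine was expected to be stretched only in part there, and the distance from sulfur to carbon was expected to be still long.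

Now to the optimised saddle point, beginning with the incoming sulfur. The structure there has S7-C9 at 2.76 Å at the transition state, against S7-C9 at 1.82 Å at the product end of the path. The blind forecast of 2.55 Å for S7-C9 at the transition state came out 0.21 Å too short. On the leaving side the path starts with C9-Br5 at 2.02 Å at the reactant end of the path and reaches C9-Br5 at 2.24 Å at the transition state. For this bond, the forecast of 2.42 Å for C9-Br5 came out 0.18 Å too long.

How far have the two bonds come in terms of bonding? A note on definitions: the charges are IAO charges and the bond orders are of Wiberg's kind, in the IAO basis, at B3LYP-D3(BJ)/ma-def2-SVP (with p functions on hydrogen). By that count, S7-C9 has made 20% of its change in bond order at the transition state, and C9-Br5 has made 29% of its change in bond order. Charge has moved across as well: partner A has given up 0.34 e of charge at the transition state. Sulfur goes from -0.83 e on S7 at the reactant end of the path to -0.62 e on S7 at the transition state, and bromine from -0.14 e on Br5 at the reactant end of the path to -0.39 e on Br5 at the transition state. As for where the saddle point lies along the way, the blind forecast that the transition state would be early holds: the transition state is early.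

That leaves the energies, and a word on convention is needed: energies are given in electronic energy at ωB97X-D/def2-TZVP//B3LYP-D3(BJ)/ma-def2-SVP (with p functions on hydrogen) in a conductor-like polarizable continuum model of acetonitrile, unless something else is named, and a barrier is counted from the complex of the two partners; the geometries were optimised in that medium too. From end to end the calculation finds a reaction energy of -42.8 kcal/mol in electronic energy between the minima at the two ends of the path at ωB97X-D/def2-TZVP//B3LYP-D3(BJ)/ma-def2-SVP (with p functions on hydrogen) in a conductor-like polarizable continuum model of acetonitrile. The climb itself comes out as a 6.3 kcal/mol barrier in electronic energy above the complex of the two partners at ωB97X-D/def2-TZVP//B3LYP-D3(BJ)/ma-def2-SVP (with p functions on hydrogen) in a conductor-like polarizable continuum model of acetonitrile. The blind forecast of 10.0 kcal/mol for the barrier in electronic energy above the complex of the two partners at ωB97X-D/def2-TZVP//B3LYP-D3(BJ)/ma-def2-SVP (with p functions on hydrogen) in a conductor-like polarizable continuum model of acetonitrile came out 3.7 kcal/mol too high.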